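Let me read the structures before I touch any energy. The step as drawn is `C[C:1]#[C:3][CH2:5][O:4][S@:7](=O)c1ccoc1>>C[C:1](=[C:3]=[CH2:5])[S:7](=O)(c1ccoc1)=[O:4]`. C1 carries a methyl group and a triple bond to C3. C3 is joined to the methylene carbon C5, and C5 holds O4. O4 is bonded to S7, and S7 carries an oxo oxygen and a furan ring. On the product side, the methyl group is still on C1, the furan ring is still on S7, and S7 now has C1 as a neighbour.

I count the changes. One bond forms, C1-S7. One bond breaks, C5-O4. C1-C3 is triple on the left and double on the right. C3-C5 is single on the left and double on the right. O4-S7 is single on the left and double on the right. Walking from C1 through C3, C5 and O4 to S7 and back gives a ring of five atoms. As drawn, from left to right, this step is a [2,3] rearrangement of a propargyl sulfinate to an allenyl sulfone.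

I now have one saddle point to put a number on. How high is it? What does "the barrier" mean here, and counted from where? Does the number stay put when the method changes? And where does the step end?

I commit to a convention before I say anything else. Unless something else is named, barriers are counted from the reactant at its lowest located minimum and given in electronic energy, in the gas phase, at ωB97M-V/def2-TZVP//B3LYP-D3(BJ)/def2-SVP. With that settled, the calculation finds a 28.8 kcal/mol barrier in electronic energy above the reactant at its lowest located minimum at ωB97M-V/def2-TZVP//B3LYP-D3(BJ)/def2-SVP in the gas phase. I hold on to that figure.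

Now I keep the geometries as they are and change only the method. With the saddle point and the minima on both sides kept as optimised at B3LYP-D3(BJ)/def2-SVP, the barrier in electronic energy above the reactant at its lowest located minimum in the gas phase comes to 33.5 kcal/mol at B3LYP-D3(BJ)/def2-SVP, 34.7 kcal/mol at B3LYP/6-31G(d), 29.7 kcal/mol at PBE0-D3(BJ)/def2-SVP, 23.1 kcal/mol at PBE0-D3(BJ)/def2-TZVP and 28.8 kcal/mol at ωB97M-V/def2-TZVP. The method that produced the geometries becomes my baseline. I take the shifts against it one at a time. From B3LYP-D3(BJ)/def2-SVP to B3LYP/6-31G(d)//B3LYP-D3(BJ)/def2-SVP the barrier, counted from the reactant at its lowest located minimum, rises by 1.2 kcal/mol; both barriers are in electronic energy in the gas phase. Next, from B3LYP-D3(BJ)/def2-SVP to PBE0-D3(BJ)/def2-SVP//B3LYP-D3(BJ)/def2-SVP the barrier, counted from the reactant at its lowest located minimum, falls by 3.8 kcal/mol; both barriers are in electronic energy in the gas phase. Then, from B3LYP-D3(BJ)/def2-SVP to PBE0-D3(BJ)/def2-TZVP//B3LYP-D3(BJ)/def2-SVP the barrier, counted from the reactant at its lowest located minimum, falls by 10.4 kcal/mol; both barriers are in electronic energy in the gas phase.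

I leave the saddle point there and turn to the far end of the path. The path ends with a reaction energy of -0.8 kcal/mol in electronic energy between the minima at the two ends of the path at B3LYP-D3(BJ)/def2-SVP in the gas phase. The step shows a reaction energy of -13.0 kcal/mol in electronic energy between the minima at the two ends of the path at ωB97M-V/def2-TZVP//B3LYP-D3(BJ)/def2-SVP in the gas phase.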